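Take the step as drawn, `C/[N+:2]([O-:9])=[CH:5]/c1ccc(Cl)cc1.C/[CH:7]=[CH:1]\C=O>>C[N:2]1[O:9][C@@H:1](C=O)[C@@H:7](C)[C@H:5]1c1ccc(Cl)cc1`, and look at what sits on the reacting atoms. In the charged molecule, N2 bears the formal positive charge and carries a methyl group, and O9 bears the formal negative charge. C5, double-bonded to N2, carries one hydrogen and a chlorophenyl ring, with the chlorine para to C5. And the other molecule? Its double bond joins C7 and C1: C7 carries a methyl group, and C1 carries a formyl group.

What has to happen to get from left to right? Two bonds form, C5-C7 and O9-C1. C5-N2 drops to a single bond, and C7-C1 drops to a single bond. Now walk around the product: N2, O9, C1, C7, C5 and back to N2, a ring of five atoms. You will find the methyl group on N2, the formyl group on C1, the other methyl group on C7 and the chlorophenyl ring on C5. The step drawn here, read from left to right, is a 1,3-dipolar cycloaddition of a nitrone to an alkene.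

Where does the calculation come in? The saddle point of this step and the minima on both sides were optimised at B3LYP-D3(BJ)/def2-SVP in the gas phase. At that saddle point the reacting atoms form a ring of five atoms, and the structure is exo, with formyl as the reference group, and s-cis. Every other level you meet in this case is a single point on those structures. Two questions are open for you. How far does the barrier differ from level to level? And how far does the reaction energy differ?

One convention for what comes next: unless something else is named, an energy here is an electronic energy at B3LYP-D3(BJ)/def2-SVP in the gas phase and a barrier is counted from the separated molecules. Take the shifts one level at a time, each counted from the level of the geometry. To begin with, in electronic energy in the gas phase, the change from B3LYP-D3(BJ)/def2-SVP to B3LYP/6-31G(d)//B3LYP-D3(BJ)/def2-SVP raises the barrier, counted from the separated molecules, by 11.0 kcal/mol. Staying with that basis set, in electronic energy in the gas phase, the change from B3LYP-D3(BJ)/def2-SVP to M06-2X/6-31G(d)//B3LYP-D3(BJ)/def2-SVP moves the barrier, counted from the separated molecules, by 0.8 kcal/mol: the two values count as about the same. Back on the basis set of the geometry, in electronic energy in the gas phase, the change from B3LYP-D3(BJ)/def2-SVP to PBE0-D3(BJ)/def2-SVP//B3LYP-D3(BJ)/def2-SVP lowers the barrier, counted from the separated molecules, by 1.5 kcal/mol. For the remaining level, in electronic energy in the gas phase, the change from B3LYP-D3(BJ)/def2-SVP to ωB97X-D/def2-TZVP//B3LYP-D3(BJ)/def2-SVP raises the barrier, counted from the separated molecules, by 6.9 kcal/mol.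

So what are the barriers themselves? With the saddle point and the minima on both sides kept as optimised at B3LYP-D3(BJ)/def2-SVP, the barrier in electronic energy above the separated molecules in the gas phase comes to 10.7 kcal/mol at B3LYP-D3(BJ)/def2-SVP, 21.7 kcal/mol at B3LYP/6-31G(d), 11.5 kcal/mol at M06-2X/6-31G(d), 9.2 kcal/mol at PBE0-D3(BJ)/def2-SVP and 17.6 kcal/mol at ωB97X-D/def2-TZVP.

Now turn to the reaction energy. You start from a -21.0 kcal/mol reaction energy in electronic energy between the separate, relaxed molecules of the two sides at B3LYP-D3(BJ)/def2-SVP in the gas phase. The next two levels give a -12.8 kcal/mol reaction energy in electronic energy between the separate, relaxed molecules of the two sides at B3LYP/6-31G(d)//B3LYP-D3(BJ)/def2-SVP in the gas phase and a -33.3 kcal/mol reaction energy in electronic energy between the separate, relaxed molecules of the two sides at M06-2X/6-31G(d)//B3LYP-D3(BJ)/def2-SVP in the gas phase. Then come a -28.4 kcal/mol reaction energy in electronic energy between the separate, relaxed molecules of the two sides at PBE0-D3(BJ)/def2-SVP//B3LYP-D3(BJ)/def2-SVP in the gas phase and a -24.7 kcal/mol reaction energy in electronic energy between the separate, relaxed molecules of the two sides at ωB97X-D/def2-TZVP//B3LYP-D3(BJ)/def2-SVP in the gas phase.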